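I start with what is drawn. One partner is `NC(=O)O`, with labels `N[C:8](O)=[O:6]`. Its carbon C8 carries an amino group, a hydroxyl group and the doubly bonded oxygen O6. The other partner is `O=C=NO`, with labels `O=[C:5]=[N:3]O`. Its carbon C5 sits between an oxygen and the nitrogen N3, and N3 bears a hydroxyl group. The product is `N[C@]1(O)OC(=O)N1O`.

I list the bonds. C8-N3 forms. O6-C5 forms. Four atoms, C8, O6, C5 and N3, make up the new ring, so the transition state is a ring of four as well. In the product C8 keeps its amino and hydroxyl groups, and C5 keeps its outer oxygen.

Now the expectations, before any number. The forecaster reasoned that C5 should be strongly electrophilic between its two heteroatom neighbours. It reasoned that the amino and hydroxyl groups on C8 would push electron density onto O6. The forecaster expected O6 to reach for C5 as the opening contact. It thought that this contact would build negative charge on N3 and positive charge on C8, and that N3 would then swing onto C8. The forecaster judged that C8 should be a poor electrophile because of its two donor groups. It therefore expected the ring closure at C8 to trail, and it pictured a single saddle point with a path running in two stages. On the height, the forecaster argued that a four-membered closure from two double bonds would suffer poor orbital alignment and should be costly. On the position, it guessed a central transition state, since one bond would be along while the other would still be long.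

I fix my conventions, then walk the path. For the energies, the level is B3LYP-D3(BJ)/def2-SVP in the gas phase and the energies are given in electronic energy, unless something else is named; a barrier is counted from the complex of the two partners. For the bonds, by bond order is meant the Wiberg bond order in the IAO basis, by charge the IAO charge.

I look at the middle of the stretch and watch both new contacts side by side. There, 50% into the stretch of the path in which the bonds change, the electronic energy at B3LYP-D3(BJ)/def2-SVP in the gas phase stands at 26.0 kcal/mol above the complex of the two partners; C8-N3 is 2.11 Å long (bond order 0.23), O6-C5 is 1.53 Å long (0.69).

Where is the top? The calculation gives a barrier of 26.3 kcal/mol in electronic energy above the complex of the two partners at B3LYP-D3(BJ)/def2-SVP in the gas phase. Beside it the calculation gives a barrier of 25.9 kcal/mol in electronic energy above the complex of the two partners at ωB97M-V/def2-TZVP//B3LYP-D3(BJ)/def2-SVP in the gas phase. On the height: the blind forecast of 32.0 kcal/mol for the barrier in electronic energy above the complex of the two partners at B3LYP-D3(BJ)/def2-SVP in the gas phase came out 5.7 kcal/mol too high. On the place of the saddle point: the blind forecast that the transition state would be central holds: judged by how far the bond changes have come, the transition state is central.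

I move past the top. What to look at next is the carbon-nitrogen contact that closes the ring, and how the energy stands there. In the calculation, 74% into the stretch of the path in which the bonds change, the electronic energy at B3LYP-D3(BJ)/def2-SVP in the gas phase stands at 23.5 kcal/mol above the complex of the two partners; C8-N3 is 1.79 Å long (bond order 0.57), O6-C5 is 1.42 Å long (0.87).

Two questions remain, and I take them one at a time. On the sequence: the blind forecast that O6-C5 would change before C8-N3 along the path holds: along the path C8-N3 lags behind O6-C5. On the form of the path: the forecast that the path would run in two stages does not hold: along the path the bonds change in one stage.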